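`N#C[C:3]1(C#N)[CH2:9][N:2]1c1ccncc1`

The bonds at stake are C3-C9 and N2-C9, and the reaction as drawn is `N#C[C:3]1(C#N)[CH2:9][N:2]1c1ccncc1>>N#C[C-:3](C#N)[N+:2](c1ccncc1)=[CH2:9]`. As drawn, from left to right, this step is a ring opening of an aziridine to an azomethine ylide. The reactant holds a three-membered ring. N2 carries a pyridine ring, C3 carries two cyano groups, and C9 is the methylene end that joins them within the ring. On the way to the right-hand structure, C3-C9 breaks and N2-C9 rises to a double bond. The drawn product has a formal positive charge on N2 and a formal negative charge on C3. The pyridine ring and the two cyano groups stay attached to the same atoms throughout.

One saddle point separates these two structures, and its height can be quoted as several numbers. How high does it stand above the reactant? How far does the figure move from one kind of energy to the next? And where, relative to the reactant, does the step end?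

The reference comes ahead of any number: the level is ωB97M-V/def2-TZVP//B3LYP-D3(BJ)/def2-SVP in the gas phase and the energies are given in electronic energy, unless something else is named; a barrier is counted from the reactant at its lowest located minimum. On that basis the step faces a barrier in electronic energy above the reactant at its lowest located minimum at ωB97M-V/def2-TZVP//B3LYP-D3(BJ)/def2-SVP in the gas phase that comes to 33.5 kcal/mol. What happens once zero-point energy enters? The calculation arrives at a barrier in electronic energy with zero-point energy above the reactant at its lowest located minimum at ωB97M-V/def2-TZVP//B3LYP-D3(BJ)/def2-SVP in the gas phase that comes to 32.0 kcal/mol. Counted as a shift, going from electronic energy to electronic energy with zero-point energy at B3LYP-D3(BJ)/def2-SVP in the gas phase lowers the barrier, counted from the reactant at its lowest located minimum, by 1.5 kcal/mol.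

Enthalpy is the next kind, with a barrier in enthalpy above the reactant at its lowest located minimum at ωB97M-V/def2-TZVP//B3LYP-D3(BJ)/def2-SVP in the gas phase that comes to 32.1 kcal/mol. The matching shift is also available: going from electronic energy to enthalpy at B3LYP-D3(BJ)/def2-SVP in the gas phase lowers the barrier, counted from the reactant at its lowest located minimum, by 1.4 kcal/mol. Free energy in its harmonic form then gives a barrier in free energy (harmonic, 1 atm) above the reactant at its lowest located minimum at ωB97M-V/def2-TZVP//B3LYP-D3(BJ)/def2-SVP in the gas phase that comes to 31.8 kcal/mol. Seen as a shift, going from electronic energy to free energy (harmonic, 1 atm) at B3LYP-D3(BJ)/def2-SVP in the gas phase lowers the barrier, counted from the reactant at its lowest located minimum, by 1.7 kcal/mol.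

What does the treatment of the low modes do to this figure? The treatment after Grimme leads to a barrier in free energy (low modes after Grimme, 1 atm) above the reactant at its lowest located minimum at ωB97M-V/def2-TZVP//B3LYP-D3(BJ)/def2-SVP in the gas phase that comes to 31.9 kcal/mol. As a shift, going from electronic energy to free energy (low modes after Grimme, 1 atm) at B3LYP-D3(BJ)/def2-SVP in the gas phase lowers the barrier, counted from the reactant at its lowest located minimum, by 1.6 kcal/mol.

One choice remains on the list of kinds. The standard state of a free energy for a dissolved species is the fixed reference concentration to which that free energy is referred, in place of the fixed reference pressure used for a gas. With the harmonic treatment, this change of reference brings a barrier in free energy (harmonic, 1 M) above the reactant at its lowest located minimum at ωB97M-V/def2-TZVP//B3LYP-D3(BJ)/def2-SVP in the gas phase that comes to 31.8 kcal/mol. With the low modes after Grimme, the calculation reaches a barrier in free energy (low modes after Grimme, 1 M) above the reactant at its lowest located minimum at ωB97M-V/def2-TZVP//B3LYP-D3(BJ)/def2-SVP in the gas phase that comes to 31.9 kcal/mol.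

The remaining question concerns the right-hand structure, with its formal charges on N2 and C3. The step shows a reaction energy in electronic energy between the minima at the two ends of the path at B3LYP-D3(BJ)/def2-SVP in the gas phase that comes to 1.0 kcal/mol. The path ends with a reaction energy in electronic energy between the minima at the two ends of the path at ωB97M-V/def2-TZVP//B3LYP-D3(BJ)/def2-SVP in the gas phase that comes to 9.1 kcal/mol.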